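`O=c1n[c:3]([NH:1][C:4]([c:2]2cccc[cH:6]2)=[O:7])sn1Cc1ccccc1`

Start with the neighbours. On N1 sit H1 and C3, and C3 is a carbon of the heterocycle; on C4 sit O7 and C2, and C2 is the first carbon of a phenyl ring. Here is the whole thing: `O=c1n[c:3]([NH:1][C:4]([c:2]2cccc[cH:6]2)=[O:7])sn1Cc1ccccc1`. The heterocycle holds a sulfur atom bonded to C3, and a ring nitrogen bonded to C3 on the other side. Further round comes a ring carbonyl, then a nitrogen that bears a benzyl group and closes back onto the sulfur.

No bond forms or breaks: this is a turn around the carbon-nitrogen bond of an N-aryl amide. In my notes the moving part is C4-N1, the link between the benzoyl unit and the ring-bearing nitrogen. Turning it carries the carbonyl and its phenyl ring around against H1 and the heterocycle. The energies and geometries were taken from OrbMol v2 (a neural network potential).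

Now, a handful of things stay open. Which group keeps O7 company at each end of the turn? Where do H1 and C3 go while the turn is under way? Does C4-N1 stretch at the top, and by how much? Does N1 stay in the plane of its substituents, or does it fold? Does the carbonyl itself respond? Does the phenyl ring ride along rigidly, or does it turn too? And what does the whole thing cost, forward and back?

Take the ends first. The side of O7 is held by C3 in the form it leaves and by H1 in the form it reaches. At the transition state both groups on N1 lean toward O7, one on each face of the carbonyl plane. At the transition state the dihedral angle O7-C4-N1-H1 comes to 75°; it is about 175° in the form it leaves and about 5° in the form it reaches. The dihedral angle O7-C4-N1-C3 runs from about -5° through -70° in the transition structure to about -150°.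

On to the bonds. C4-N1 is 1.45 Å at the saddle, against 1.37 Å in the form it leaves and 1.40 Å in the form it reaches. The total of the bond angles around N1 moves from 360° through about 350° at the saddle point to 356°. In the form it leaves C4-O7 is 1.22 Å, at the transition state 1.20 Å, in the form it reaches 1.21 Å.

Last, the phenyl side. C4-C2 turns as well on the way. The tilt about C4-C2, counted from flat, goes from about 25° in the form it leaves to about 5° in the transition structure and to about 55° in the form it reaches.

Now the energies. The zero is the starting minimum, with gas-phase electronic energy, if nothing else is said. For the turn itself, the path climbs over a barrier of 16.3 kcal/mol in electronic energy. The path was traced from one starting conformer. With thermal terms included, the figure becomes 15.9 kcal/mol as the free energy of activation at 298 K and one atmosphere (low modes treated after Grimme). OrbMol v2 mimics ωB97M-V with def2-TZVPD. On to the far end of the path. The second minimum sits 7.5 kcal/mol above the first in electronic energy. In free energy at 298 K, end minus start is 7.4 kcal/mol. The profile also carries a barrier of 8.8 kcal/mol in electronic energy for the way back. Just one of the two ways over the top was computed.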